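The question is which bonds between the labelled atoms change in the step `O=[C:2]1[CH2:3]/[C:7](=C/OC(F)(F)F)[O:9]1>>O=[C:2]=[CH2:3].FC(F)(F)OC=[C:7]=[O:9]`, and what barrier stands between the ring and its two products.

C2 carries a carbonyl oxygen, and C3 is a methylene group between C2 and C7. C7 carries an exocyclic carbon-carbon double bond, whose outer carbon holds one hydrogen and a trifluoromethoxy group. O9 carries no substituent: it is the ring oxygen, joined to C2 and to C7. The step drawn here, read from left to right, is a [2+2] cycloreversion of a 4-alkylidene beta-lactone to two ketenes.

The reactant `O=[C:2]1[CH2:3]/[C:7](=C/OC(F)(F)F)[O:9]1` is a single molecule with a ring of four atoms, in the sequence C2, C3, C7, O9. Its four ring bonds fall into two kinds. C3-C7 joins the methylene carbon to the alkylidene carbon, and C2-O9 joins the carbonyl carbon to the ring oxygen. These two share no atom, and both break in this step. No bond forms between atoms that were apart in the reactant. The remaining ring bonds, C3-C2 and O9-C7, each rise to a double bond.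

The ring thus gives two open-chain molecules. One is `[CH2:3]=[C:2]=O`, the unsubstituted ketene, in which C3 bears its two hydrogens and a double bond to C2, and C2 bears two double bonds. The other is `[O:9]=[C:7]=COC(F)(F)F`, in which C7 bears two double bonds, one to the exocyclic carbon with its trifluoromethoxy group and one to O9. O9, a ring oxygen in the reactant, is now a terminal oxygen.

Counted from the reactant at its lowest located minimum; in this class one molecule passes through the saddle point; all at B3LYP-D3(BJ)/def2-SVP in the gas phase, the geometries and harmonic frequencies too. The energy that vibrations keep at absolute zero, the zero-point energy, differs between starting point and saddle point: that difference is added. A correction of -2.8 kcal/mol leads from 46.5 kcal/mol in electronic energy to 43.7 kcal/mol with zero-point energy. In the 55 reactions counted for this class the median correction is -2.8 kcal/mol, four in five from -3.1 kcal/mol to -2.6 kcal/mol. For a further reaction of the class: its electronic barrier less 2.8 kcal/mol, margin 0.3 kcal/mol: enough in at least four of five counted reactions. 46.5 kcal/mol less 2.8 kcal/mol leaves 43.7 kcal/mol; computed: 43.7 kcal/mol; the gap, 0.0 kcal/mol, lies inside the margin.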